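Note to self: read the structures before anything else. In the six-membered ring of `[cH:11]1[cH:4][cH:3][n:5][n:2][cH:1]1`, C1 and C3 each carry one hydrogen and each stands next to a ring nitrogen, C1 on N2 and C3 on N5, with N2 and N5 bonded to each other. On the alkene `[CH2:6]=[C:8](C)C(F)(F)F`, C6 is a bare methylene end, while C8 carries a methyl group and the trifluoromethyl group. The step as drawn: `[cH:11]1[cH:4][cH:3][n:5][n:2][cH:1]1.C[C:8](C(F)(F)F)=[CH2:6]>>C[C@:8]1(C(F)(F)F)[C@H:1]2[CH:11]=[CH:4][C@H:3]([N:5]=[N:2]2)[CH2:6]1`. The step drawn here, read from left to right, is a Diels-Alder reaction of an azine with an alkene.

Two bonds form, C3-C6 and C1-C8. C11-C4 and N5-N2 each rise to a double bond as drawn, and C6-C8 drops to a single bond.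

The forecaster reasoned that the ring would give up its ring stabilization and that both partners were electron-poor. Those two costs should push the barrier up. The forecaster reasoned that C3-C6 would run ahead of C1-C8 because the bare C6 would be the easier end to reach and C8 could better carry the developing electron deficiency. The forecaster argued that only the alkene was unsymmetrical, so moderate asynchrony should give a single stage. A costly, uphill step should also put the transition state late.

Now the calculation. Energies first: unless the sentence names something else, read every energy as electronic energy at B3LYP-D3(BJ)/def2-SVP in the gas phase and every barrier as measured from the complex of the two partners. Charges are IAO charges and bond orders are Wiberg bond orders in the IAO basis.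

The atoms to watch along the path are C3, C6, C1 and C8: the point at 2% of the stretch of the path in which the bonds change has an electronic energy at B3LYP-D3(BJ)/def2-SVP in the gas phase of 13.5 kcal/mol above the complex of the two partners, with 2.56 Å for C3-C6 (bond order 0.06), 2.67 Å for C1-C8 (0.05).

Where does the transition state lie? The transition state comes at 53% of the stretch of the path in which the bonds change. The blind forecast that the transition state would be late does not hold: judged by how far the bond changes have come at the transition state, 45% on average (under 40% early, over 60% late), the transition state is central; the per cent of the stretch says where it lies on the way, which is another measure.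

How high is that point? The calculation puts it at a barrier of 31.2 kcal/mol at ωB97M-V/def2-TZVP//B3LYP-D3(BJ)/def2-SVP in the gas phase, in electronic energy, above the complex of the two partners. The path's own profile has a barrier of 29.8 kcal/mol at B3LYP-D3(BJ)/def2-SVP in the gas phase, in electronic energy, above the complex of the two partners. The blind forecast of 34.0 kcal/mol for the barrier in electronic energy above the complex of the two partners at B3LYP-D3(BJ)/def2-SVP in the gas phase lies 4.2 kcal/mol over the calculated value.

For the two new bonds, C3-C6 reaches half of its change at 54% of the stretch of the path in which the bonds change, and C1-C8 reaches half of its change at 59% of that stretch. The blind forecast that C3-C6 would change before C1-C8 along the path stays open: the calculation does not settle it. On the shape of the path, the forecast that the path would run in one stage holds: the path runs in one stage.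

Back to C3, C6, C1 and C8 at the close of the stretch: the point at 100% of the stretch of the path in which the bonds change has an electronic energy at B3LYP-D3(BJ)/def2-SVP in the gas phase of 4.7 kcal/mol above the complex of the two partners, with 1.61 Å for C3-C6 (bond order 0.93), 1.72 Å for C1-C8 (0.86). At 100% of that stretch the path is not yet at its end: the energy there lies 5.6 kcal/mol above the minimum at the product end of the path. The step comes with a reaction energy of -0.9 kcal/mol at B3LYP-D3(BJ)/def2-SVP in the gas phase, in electronic energy, between the minima at the two ends of the path. For steps of this kind the more reliable ωB97M-V/def2-TZVP puts the reaction energy about 6 kcal/mol lower than B3LYP-D3(BJ)/def2-SVP does, which would make it about -7 kcal/mol for this step.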